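Look at what sits on the reacting atoms in `c1n[cH:6][n:9][n:2][cH:7]1.c1ccc(CC[C:1]#[CH:5])cc1>>c1ccc(CC[c:1]2[cH:6]nc[cH:7][cH:5]2)cc1.[N:2]#[N:9]`. The left-hand ring is six-membered and holds three nitrogens. C7 carries one hydrogen and is bonded to N2 on one side and to the ring's unlabelled carbon on the other. C6 also carries one hydrogen, and it stands between N9 and the ring's unlabelled nitrogen. N2 and N9 are bonded to each other, so the two nitrogens that have to leave sit side by side in the ring. On the alkyne, C5 is the end carbon and bears a hydrogen, while C1 bears a two-carbon chain that ends in a phenyl ring. That phenyl ring takes no part in the bonds that change.

Reading across the arrow, C7-C5 and C6-C1 are the two new bonds. C7-N2 and N9-C6 break, and N2 and N9 go off as dinitrogen. The new ring on the right is six-membered and holds one nitrogen. In that ring C1 keeps the chain, and C6 stands between C1 and the ring nitrogen.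

The step drawn here, read from left to right, is a Diels-Alder reaction of a triazine or pyridazine with an alkyne in which dinitrogen leaves in the same kinetic step. From the saddle point the path followed at this level leads down to the aromatic ring and dinitrogen and passes the bicyclic adduct's geometry without stopping at a minimum.

For the numbers that come now, the level is B3LYP-D3(BJ)/def2-SVP in the gas phase, the energies are given in electronic energy and a barrier is counted from the complex of the two partners, unless something else is named. Bond orders are Wiberg bond orders in the IAO basis.

Where does the transition state lie? 17% of the stretch of the path in which the bonds change lies before the transition state. Judged by how far the bond changes have come at the transition state, 20% on average (under 40% early, over 60% late), the transition state is early; the per cent of the stretch says where it lies on the way, which is another measure.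

At C7 and C6, the two ring carbons that take up the alkyne, the point at 17% of the stretch of the path in which the bonds change has an electronic energy at B3LYP-D3(BJ)/def2-SVP in the gas phase of 24.9 kcal/mol above the complex of the two partners, with 2.12 Å for C7-C5 (bond order 0.38), 2.23 Å for C6-C1 (0.31), 1.38 Å for C7-N2 (1.26), 1.38 Å for N9-C6 (1.25).

How high is the climb? The calculation puts it at a 24.9 kcal/mol barrier above the complex of the two partners, in electronic energy at B3LYP-D3(BJ)/def2-SVP in the gas phase. Beside it stands a 26.4 kcal/mol barrier above the complex of the two partners, in electronic energy at ωB97M-V/def2-TZVP//B3LYP-D3(BJ)/def2-SVP in the gas phase.

How do the two new bonds stand against each other at the transition state? At the transition state, C7-C5 and C6-C1 are about equally far along.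

Do the four drawn bonds change together or one after the other? Along the path C7-C5 changes before C7-N2, and along the path N9-C6 lags behind C6-C1. Along the path C7-N2 and N9-C6 change together. The path runs in two stages through a single transition state, with no minimum between them.

Now back to C7-N2 and N9-C6, the two bonds that tie N2 and N9 to the ring: the point at 99% of the stretch of the path in which the bonds change has an electronic energy at B3LYP-D3(BJ)/def2-SVP in the gas phase of 67.7 kcal/mol below the complex of the two partners, with 1.41 Å for C7-C5 (bond order 1.38), 1.41 Å for C6-C1 (1.31), 2.33 Å for C7-N2 (0.08), 2.30 Å for N9-C6 (0.09). The point at 99% of that stretch is not the path's end: its energy stands 28.1 kcal/mol above the minimum at the product end of the path. The calculation gives a reaction energy of -95.8 kcal/mol between the minima at the two ends of the path, in electronic energy at B3LYP-D3(BJ)/def2-SVP in the gas phase.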